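Question: which bonds are new and which are gone in this step, between which atoms, and what stands at each reacting atom?

In `[CH:8]#[N+:2][NH-:5].COC(=O)[C:7](NC(C)=O)=[CH2:9]>>COC(=O)[C@:7]1(NC(C)=O)[NH:5][N:2]=[CH:8][CH2:9]1`, C7 of the alkene carries a methyl ester group and the nitrogen of an acetylated amino group, and the other alkene carbon, C9, is a methylene end with two hydrogens. The other reactant is a chain of three atoms: C8 carries one hydrogen and is triple-bonded to N2, which has a formal positive charge, and N2 is singly bonded to N5, which carries one hydrogen and a formal negative charge. As drawn, from left to right, this step is a 1,3-dipolar cycloaddition of a nitrile imine to an alkene.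

Two bonds form: C8-C9 joins the carbon end of the chain to the methylene end of the alkene, and N5-C7 joins the nitrogen end of the chain to the substituted alkene carbon. C9-C7 drops to a single bond. C8-N2 is triple on the left and double on the right. No bond breaks outright as drawn. The product is one neutral molecule with a ring of five atoms, C7, N5, N2, C8 and C9, and its drawing has no formal charges. C7 is a stereocentre there, drawn with one definite configuration and bonded to N5, C9, the ester carbon and the nitrogen of the acetylated amino group.

A reaction energy is the difference between the separate, relaxed molecules of the two sides; the geometries come from B3LYP-D3(BJ)/def2-SVP and stay the same at both levels; the energies are electronic, in the gas phase. For this step the calculation gives a reaction energy of -59.9 kcal/mol at M06-2X/def2-TZVP and of -64.4 kcal/mol at ωB97M-V/def2-TZVP, a shift of -4.5 kcal/mol. Among the 323 steps counted for this class, the shift has its median at -3.4 kcal/mol; -4.1 kcal/mol to -2.9 kcal/mol holds eight of ten; among those counted, this step lies under that span. For a further step of this class, the estimate of the reaction energy at ωB97M-V/def2-TZVP is the value at M06-2X/def2-TZVP less 3.4 kcal/mol, give or take 0.7 kcal/mol (how far that span reaches from its median); what the margin covers is the shift's spread among the counted steps, not the error of either level. On this step: -59.9 kcal/mol less 3.4 kcal/mol gives -63.3 kcal/mol; at ωB97M-V/def2-TZVP the calculation gives -64.4 kcal/mol; the difference, 1.1 kcal/mol, is outside the margin.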